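In `C[C:8]#[N+:9][CH-:5]/[C:3](C)=[C:7](/c1ccccn1)[CH3:10]>>C/[CH:8]=[N:9]/[CH:5]=[C:3](/C)[C:7](c1ccccn1)=[CH2:10]`, one bond has to be made, H10-C8, and one has to be broken, H10-C10. The step drawn here, read from left to right, is a [1,6] shift of hydrogen from a methyl group, cis to the dipole on the far carbon of the vinyl group, to the nitrile carbon of a C-vinyl nitrile ylide, giving a 2-azatriene.

What does the drawing itself demand? The hydrogen H10 starts on the methyl carbon C10, which is bonded to C7, and it ends on C8, the carbon at the far end of the chain C10, C7, C3, C5, N9, C8. In the same step C10-C7 rises to a double bond, C3-C5 rises to a double bond, C7-C3 drops to a single bond and C8-N9 drops from a triple to a double bond. C7 carries a pyridine ring through the ring carbon next to the ring nitrogen, and that ring is drawn unchanged on both sides. C3 and C8 each keep a methyl group.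

None of this says how high the barrier is. A sceptic asks next where the structures come from: the saddle point and the minima on both sides were optimised at B3LYP-D3(BJ)/def2-SVP in the gas phase, and every other level here is a single point on those structures. Two things stay open. How high is the barrier at each level? And how far does the number differ from one level to another?

For what comes next, energies are given in electronic energy at B3LYP-D3(BJ)/def2-SVP in the gas phase and a barrier is counted from the reactant at its lowest located minimum, unless something else is named.

What does each of the four other levels do to the barrier, taken one at a time? Begin with the pair that share a basis set. For the first of them, in electronic energy in the gas phase, the change from B3LYP-D3(BJ)/def2-SVP to B3LYP/6-31G(d)//B3LYP-D3(BJ)/def2-SVP raises the barrier, counted from the reactant at its lowest located minimum, by 1.7 kcal/mol. The second of the pair comes next: in electronic energy in the gas phase, the change from B3LYP-D3(BJ)/def2-SVP to B3LYP-D3(BJ)/6-31G(d)//B3LYP-D3(BJ)/def2-SVP moves the barrier, counted from the reactant at its lowest located minimum, by 0.0 kcal/mol: the two values count as about the same. Now a level that differs from the geometry's own in both parts of its name: in electronic energy in the gas phase, the change from B3LYP-D3(BJ)/def2-SVP to M06-2X/def2-TZVP//B3LYP-D3(BJ)/def2-SVP raises the barrier, counted from the reactant at its lowest located minimum, by 3.7 kcal/mol. Last comes the level that shares its basis set with the geometry's own: in electronic energy in the gas phase, the change from B3LYP-D3(BJ)/def2-SVP to PBE0-D3(BJ)/def2-SVP//B3LYP-D3(BJ)/def2-SVP lowers the barrier, counted from the reactant at its lowest located minimum, by 1.5 kcal/mol.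

And the barriers themselves? One set of structures, the saddle point and the minima on both sides as optimised at B3LYP-D3(BJ)/def2-SVP, gives a barrier in electronic energy above the reactant at its lowest located minimum in the gas phase of 11.7 kcal/mol at B3LYP-D3(BJ)/def2-SVP, 13.4 kcal/mol at B3LYP/6-31G(d), 11.7 kcal/mol at B3LYP-D3(BJ)/6-31G(d), 15.4 kcal/mol at M06-2X/def2-TZVP and 10.2 kcal/mol at PBE0-D3(BJ)/def2-SVP.

One question remains: where does the product lie against the reactant? The calculation assigns the whole step, from ylide to azatriene, a reaction energy that comes to -20.5 kcal/mol between the reactant and the product, each at its lowest located minimum, in electronic energy at B3LYP-D3(BJ)/def2-SVP in the gas phase. The pair that share a basis set carry a reaction energy that comes to -22.1 kcal/mol between the reactant and the product, each at its lowest located minimum, in electronic energy at B3LYP/6-31G(d)//B3LYP-D3(BJ)/def2-SVP in the gas phase and a reaction energy that comes to -22.1 kcal/mol between the reactant and the product, each at its lowest located minimum, in electronic energy at B3LYP-D3(BJ)/6-31G(d)//B3LYP-D3(BJ)/def2-SVP in the gas phase. The level that differs in both parts of its name carries a reaction energy that comes to -24.1 kcal/mol between the reactant and the product, each at its lowest located minimum, in electronic energy at M06-2X/def2-TZVP//B3LYP-D3(BJ)/def2-SVP in the gas phase. The remaining level carries a reaction energy that comes to -20.2 kcal/mol between the reactant and the product, each at its lowest located minimum, in electronic energy at PBE0-D3(BJ)/def2-SVP//B3LYP-D3(BJ)/def2-SVP in the gas phase.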